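Which groups sit on the reacting atoms, and which sit next to them? The structures as drawn settle that: `CC(=O)c1ccc([C:1]#[N+:5][CH-:4]/[CH:8]=[N:9]/C)cc1>>CC(=O)c1ccc(-[c:1]2[n:9](C)[cH:8][cH:4][n:5]2)cc1`.

As drawn, from left to right, this step is a ring closure of a C-imidoyl nitrile ylide to an imidazole.

What is the reactant? It is an open chain of five atoms, C1, N5, C4, C8 and N9, attached to a substituted phenyl ring, and two of the five carry formal charges. C1 bears the phenyl ring, which has an acetyl group para to C1. A triple bond joins C1 to N5, and N5 bears the positive charge. N5 is bonded to C4, which bears the negative charge and one hydrogen. C4 is bonded to C8, a carbon with one hydrogen, and a double bond joins C8 to N9. N9 carries a methyl group.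

Which atoms become joined? The two ends of that chain are C1 and N9, and C1-N9 forms. No bond breaks as drawn.

What becomes of the bonds along the chain? C1-N5, a triple bond in the reactant, is a ring bond in the product. C4-C8, a single bond in the reactant, gains double-bond character. C8-N9 drops to a single bond.

What is new in the product? It holds a five-membered ring, the imidazole. C1 now bears the phenyl ring and two ring nitrogens, N9 bears the methyl group and two ring carbons, and both formal charges are gone.

B3LYP-D3(BJ)/def2-SVP for energies, geometries and harmonic frequencies alike, an ideal gas at 298.15 K and 1 atm; in this class one molecule passes through the saddle point, and barriers count from the reactant at its lowest located minimum. A Gibbs free energy of activation adds to the electronic barrier the changes in zero-point energy, thermal enthalpy and, times minus the temperature, entropy. This step's barrier goes from 1.4 kcal/mol in electronic energy to 2.6 kcal/mol in free energy: by +1.2 kcal/mol. By itself the entropy term is +1.9 kcal/mol: on one molecule's way to the saddle point, translation and nearly all rotation stay as they were.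

Counted over 77 of the class's steps, the correction has a median of +0.6 kcal/mol; the middle four fifths reach from +0.1 kcal/mol to +1.2 kcal/mol; the step told here lies at the upper end of that range. The electronic barrier of a further step, raised by 0.6 kcal/mol, estimates the barrier in free energy; the margin, 0.6 kcal/mol, was enough for at least four in five counted steps. 1.4 kcal/mol plus 0.6 kcal/mol makes 2.0 kcal/mol; computed: 2.6 kcal/mol; the gap, 0.6 kcal/mol, lies inside the margin.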